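`CC(=O)OC[C:9](COC(C)=O)=[C:8]=O.C[C:3]#[CH:7]`

The two bonds to be made are C9-C7 and C8-C3, and the reaction that makes them is `CC(=O)OC[C:9](COC(C)=O)=[C:8]=O.C[C:3]#[CH:7]>>CC(=O)OC[C:9]1(COC(C)=O)[C:8](=O)[C:3](C)=[CH:7]1`. The step drawn here, read from left to right, is a [2+2] cycloaddition of a ketene with an alkyne to a cyclobutenone.

The ketene is `CC(=O)OC[C:9](=[C:8]=O)COC(C)=O`. C8 is its central carbon, with a double bond to oxygen on one side and a double bond to C9 on the other. C9 is the substituted end of the ketene, and it carries two identical arms. Each arm is an acetoxymethyl group: a methylene carbon joined through an oxygen to an acetyl group. C9 therefore bears no hydrogen, and each ester group stands one methylene carbon away from it. The alkyne is `[CH:7]#[C:3]C`, propyne, and its triple bond joins C3 and C7. C3 is the internal carbon and bears a methyl group. C7 is the terminal carbon and bears one hydrogen.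

The new connections pair the atoms in one particular way. C8, the carbonyl carbon of the ketene, forms a new bond to C3, the carbon with the methyl group. C9, the carbon with the two arms, forms a new bond to C7, the carbon with the hydrogen. The methyl group therefore ends up next to the carbonyl carbon, and the hydrogen-bearing carbon ends up next to the carbon with the two arms.

C9-C8 drops to a single bond, and C3-C7 drops to a double bond. Neither of these two breaks, and every atom keeps the neighbours it had in the reactants.

The product is `CC(=O)OC[C:9]1(COC(C)=O)[CH:7]=[C:3](C)[C:8]1=O`, a cyclobutenone: a four-membered carbocycle that holds a ketone and one carbon-carbon double bond. Going round that ring from the carbonyl carbon, the atoms run C8, C3, C7, C9, and C9 is bonded back to C8. C8 keeps its oxygen as the ketone. C3 keeps the methyl group and holds the double bond to C7, which keeps its hydrogen. C9 is now a quaternary carbon that holds both acetoxymethyl arms, and both C3 and C9 stand next to the ketone carbon.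

Counted from the complex of the two partners, the energies are electronic, at B3LYP-D3(BJ)/def2-SVP in the gas phase; how far a bond has come is measured by the share made of its change in Wiberg bond order from end to end of the path. The step has a barrier of 29.0 kcal/mol and a reaction energy of -36.1 kcal/mol. The saddle point has C9-C7 at 2.55 Å (bond order 0.25) and C8-C3 at 1.67 Å (bond order 0.64). 44%: so far, on the mean, the two forming bonds have come at the saddle point; over 39 steps of the class, computed alike, the median is 42%, and the middle eight tenths run from 29% to 46%: this step lies inside that span. These steps split at their median reaction energy, -40.0 kcal/mol: the more downhill half has its saddle points at a median of 36%, the other half at 45%: in this class the bonds have come less far at the saddle points of the more downhill steps; this step is of the less downhill half. Beside two other classes computed alike, from the most downhill on, each with its median reaction energy and the median of how far the bonds have come at its saddle points: this step's own class, 39 steps: -40.0 kcal/mol, 42%; 470 steps of the kind a 1,3-dipolar cycloaddition of an azide to an alkene: -20.4 kcal/mol, 35%; 701 steps of the kind an electrocyclic ring opening of a cyclobutenone to a vinylketene: -1.1 kcal/mol, 59%. Of every 100 steps of this step's class 0 have the bond in C9-C7's place further along at the saddle point, 97 the one in C8-C3's place, and in 3 the two are level or no call can be made; in this step C8-C3 is the further along. Eight of ten or more of the steps of this step's class keep within 13 points of its median; allow for as much on a next step of the class; less far the more downhill that next step is.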